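In `C[Se@@:4](=[O:3])[CH2:6]/[CH:2]=[CH:1]/c1ccccn1>>C[Se:4][O:3][C@@H:1](c1ccccn1)[CH:2]=[CH2:6]`, C1-O3 forms and C6-Se4 breaks. The starting molecule is a selenoxide with three groups on selenium: Se4 is joined to a methyl group, to O3 by a double bond, and to the methylene carbon C6, and it is a stereocentre as drawn. C6 is bonded to C2, and C2 is joined to C1 by a double bond, with C6 and the pyridine ring trans across it. C2 bears a single hydrogen. C1 bears a hydrogen and the pyridine ring, and the ring carbon bonded to C1 stands next to the ring nitrogen. The reacting atoms C1, C2, C6, Se4 and O3 form a ring of five atoms at the transition state. In the same step, C1-C2 drops to a single bond, C2-C6 rises to a double bond, and Se4-O3 drops to a single bond. The product is a selenenate ester: C1 is a new stereocentre bearing O3, C6 is the methylene end of a terminal alkene, and Se4 is two-coordinate.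

For this reaction's class there is a card (the numbers of one class's reactions, counted together), made from 33 reactions that we computed ourselves; as drawn, each is a [2,3]-sigmatropic rearrangement of an allylic sulfoxide or selenoxide (the Mislow-Evans type); without exception they start from allyl methyl selenoxide, or an allyl methyl selenoxide with a group on the middle carbon or an (E) group on the far end carbon of the allyl part. Electronic energies throughout, at ωB97M-V/def2-TZVP//B3LYP-D3(BJ)/def2-SVP in the gas phase; barriers are measured from the minimum at the reactant end of the path. The card's barriers: median 16.5 kcal/mol; eight in ten from 14.9 kcal/mol to 19.0 kcal/mol. Estimating each member by the median of all the others gives a mean absolute error of 1.3 kcal/mol, and 82% of the members come out within two kcal/mol. The card's estimate for this reaction, made without it, comes to 16.5 kcal/mol. This reaction's barrier from the calculation itself is 16.9 kcal/mol. This reaction's barrier falls inside the span of eight of ten of the card's barriers. The estimate missed by 0.4 kcal/mol, too low; that is smaller than the card's mean error of 1.3 kcal/mol. At the saddle point, for C1-O3 eight of ten of the card's reactions have 2.06 Å to 2.15 Å, the card estimates 2.12 Å, and the calculation gives 2.12 Å; for C6-Se4 eight of ten of the card's reactions have 2.42 Å to 2.60 Å, the card estimates 2.50 Å, and the calculation gives 2.61 Å.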